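`CC(C)OC(=O)N1CCC(CCC[C:5](c2ncco2)=[O:3])CC1.[RuH:6]<-1<-2<-3<-4<-56(<-[NH2:1]CC[N]6S(C)(=O)=O)<-[cH]6[c]5([cH]4[c]1([cH]2[c]63C)C)C`

The organic partner is a ketone: C5 is bonded to O3, to an oxazole ring at the carbon between that ring's oxygen and nitrogen, and to a chain ending at a piperidine ring with an isopropyl carbamate on its nitrogen. You asked what it costs to reduce this ketone, and here is the step.

`CC(C)OC(=O)N1CCC(CCC[C:5](c2ncco2)=[O:3])CC1.[RuH:6]<-1<-2<-3<-4<-56(<-[NH2:1]CC[N]6S(C)(=O)=O)<-[cH]6[c]5([cH]4[c]1([cH]2[c]63C)C)C>>CC(C)OC(=O)N1CCC(CCC[C@@H:5](c2ncco2)[OH:3])CC1.[Ru:6]1<-2<-3<-4<-5<-6([N](S(=O)(C)=O)CC[NH:1]1)<-[cH]1[c]6(C)[cH]5[c]2(C)[cH]3[c]41C`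

An arrow shows a ligand atom that lends electrons to the metal, and neighbouring carbons with arrows are held side-on as one unit. In the starting complex Ru6 bears mesitylene and a mesylated ethylenediamine. H6 sits on Ru6, and H1 sits on N1, which is also bonded to Ru6. The step is the reduction of a carbonyl group by a ruthenium hydride and the amine bound beside it. By the drawing, C5-H6 and O3-H1 form, and Ru6-H6 and N1-H1 break. The neural network potential OrbMol v2 gave both energies and geometries. At the start and at the end the two molecules lie together as one complex.

A blind forecaster saw the drawing, the kind of step and a note on the starting form, and no number. The forecaster reasoned that the mesitylene ring and the anionic sulfonamide nitrogen made the hydride electron-rich, while the mesyl group tempered that and made the proton on N1 more acidic. The forecaster judged the carbonyl activated by the electron-poor oxazole on C5 and set aside the piperidine carbamate as too remote to matter. The forecaster pictured the start as a hydrogen-bonded encounter complex, with H1 already reaching toward O3 and the oxazole sitting over the mesitylene, a contact thought to lower the saddle further. The forecaster then expected a concerted but asynchronous step with H6 ahead of H1, and an early to intermediate saddle with H6 still far from C5 and Ru6-H6 only modestly stretched. With little bond reorganisation and no lasting charge separation, the forecaster took the barrier to be small. The forecaster judged the step slightly uphill, as the amido complex was less comfortable than the saturated hydride, though the new alcohol and its hydrogen bond to the amido nitrogen offset much of that.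

Now the calculation. Gas-phase electronic energy is meant, measured from the starting form; every electronic energy carries a correction from a small network taught on like steps at ωB97M-V/def2-TZVPD. It finds a barrier of 14.8 kcal/mol and 11.9 kcal/mol for the reverse step. The start is one located arrangement of the partners, in one conformer, which need not be the lowest. On the barrier the forecaster said 7.0 kcal/mol, which is 7.8 kcal/mol too low. Counted from the start, the final form is 2.9 kcal/mol higher. On the end minus the start the forecaster offered 3.0 kcal/mol, which is 0.1 kcal/mol too high. The electronic energies include no zero-point energy, while a hydrogen moves in this step.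

Take the hydride first. C5-H6 is 1.23 Å at the top of the barrier. On C5-H6 at the saddle the forecaster offered 1.60 Å, which is 0.37 Å too long. Ru6-H6 comes to 1.91 Å at the top of the barrier. On Ru6-H6 at the saddle the forecaster said 1.72 Å, which is 0.19 Å too short. Now the proton. O3-H1 stands at 1.33 Å at the top of the barrier, and at the top of the barrier N1-H1 stands at 1.17 Å. The hydride is across at the transition state, and what remains is the move of the proton. The remaining bonds and the angles complete the picture. O3-C5 is 1.32 Å at the top of the barrier, and Ru6-N1 is 2.09 Å at the top of the barrier. The angle Ru6-H6-C5 measures 144° at the top of the barrier, and the angle N1-H1-O3 is 165° at the top of the barrier. In the arrangement computed, the aromatic ring on C5 faces the ring ligand of Ru6.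

Some limits belong with these figures. A stop on the way, at an ion pair in which only the hydride has moved, is not ruled out by this method, and it would mean a second saddle point. OrbMol v2 approximates ωB97M-V with def2-TZVPD. No bond lengths are given for the start and the end, as too few were checked. The other steps of the cycle were left out.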